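`C[B:7](C)[O:4][CH:2]=[CH2:5].Fc1ccc([CH:9]=[O:6])cc1`

Note to self, on one saddle point and the many numbers called its barrier. In the first molecule, O4 carries a boron atom, B7, with two methyl groups on it, and O4 is also bonded to C2, which is double-bonded to the methylene end C5. The second molecule has a carbonyl group: C9 bears one hydrogen and a fluorinated benzene ring, and its oxygen is O6. As drawn: `C[B:7](C)[O:4][CH:2]=[CH2:5].Fc1ccc([CH:9]=[O:6])cc1>>C[B:7](C)[O:6][C@@H:9](c1ccc(F)cc1)[CH2:5][CH:2]=[O:4]`. Reading across the arrow, C5-C9 forms and B7-O6 forms, so two new bonds appear, and O4-B7 breaks. C2-O4 gains double-bond character, C5-C2 drops to a single bond, and O6-C9 drops to a single bond. In the product, B7 sits on O6, and C5 links C9 to the new aldehyde carbon C2. Going round O4, C2, C5, C9, O6 and B7 counts six atoms, and the transition state has them in a chair. The step drawn here, read from left to right, is an aldol addition of a boron enolate to an aldehyde over a ring of six in which boron passes from the enolate's oxygen to the aldehyde's.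

How high is this saddle point? Which number deserves the name once the kind of energy is changed? And where does the count start: at two molecules apart, or at the complex they form?

Here the level is ωB97M-V/def2-TZVP//B3LYP-D3(BJ)/def2-SVP in the gas phase, energies are told in electronic energy and a barrier is measured from the separated molecules, save where something else is named. The bare starting value for this step is a barrier of 4.2 kcal/mol in electronic energy above the separated molecules at ωB97M-V/def2-TZVP//B3LYP-D3(BJ)/def2-SVP in the gas phase. Zero-point energy is the vibrational energy that a molecule keeps even in its lowest state, and a bare electronic energy leaves it out. With that term included, the step has a barrier of 6.5 kcal/mol in electronic energy with zero-point energy above the separated molecules at ωB97M-V/def2-TZVP//B3LYP-D3(BJ)/def2-SVP in the gas phase. Enthalpy comes next, with a barrier of 5.3 kcal/mol in enthalpy above the separated molecules at ωB97M-V/def2-TZVP//B3LYP-D3(BJ)/def2-SVP in the gas phase. The step in free energy carries a barrier of 21.0 kcal/mol in free energy (harmonic, 1 atm) above the separated molecules at ωB97M-V/def2-TZVP//B3LYP-D3(BJ)/def2-SVP in the gas phase. A separate treatment of the low modes brings a barrier of 21.5 kcal/mol in free energy (low modes after Grimme, 1 atm) above the separated molecules at ωB97M-V/def2-TZVP//B3LYP-D3(BJ)/def2-SVP in the gas phase. Last comes the standard state: a barrier of 19.1 kcal/mol in free energy (harmonic, 1 M) above the separated molecules at ωB97M-V/def2-TZVP//B3LYP-D3(BJ)/def2-SVP in the gas phase and a barrier of 19.6 kcal/mol in free energy (low modes after Grimme, 1 M) above the separated molecules at ωB97M-V/def2-TZVP//B3LYP-D3(BJ)/def2-SVP in the gas phase.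

Now the other zero. The two partners also form a complex, and the count can start there. From that starting point the same saddle point has a barrier of 9.2 kcal/mol in electronic energy above the complex of the two partners at ωB97M-V/def2-TZVP//B3LYP-D3(BJ)/def2-SVP in the gas phase. The free-energy counterpart is a barrier of 14.4 kcal/mol in free energy (harmonic, 1 atm) above the complex of the two partners at ωB97M-V/def2-TZVP//B3LYP-D3(BJ)/def2-SVP in the gas phase. How far apart do the two zeros lie with the smaller basis? Counted from the complex of the two partners the barrier in electronic energy at B3LYP-D3(BJ)/def2-SVP in the gas phase is 6.9 kcal/mol higher than counted from the separated molecules. Keep basis-set superposition in mind: with a double-zeta basis, partners that sit close use each other's basis functions, so the complex and the saddle point both come out a few kcal/mol too low relative to the separated molecules.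

Where does the step lead? The step shows a reaction energy that comes to -16.5 kcal/mol in electronic energy between the minima at the two ends of the path at B3LYP-D3(BJ)/def2-SVP in the gas phase. The step has a reaction energy that comes to -18.7 kcal/mol in electronic energy between the minima at the two ends of the path at ωB97M-V/def2-TZVP//B3LYP-D3(BJ)/def2-SVP in the gas phase.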